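`O=c1o[cH:9][cH:6][cH:8][c:3]1C(F)(F)F.CC(=O)[C:1]#[CH:2]`

C3 of the pyrone ring carries the trifluoromethyl group and is bonded to the ring carbonyl carbon. C9 carries a hydrogen and sits next to the ring oxygen, and C8 and C6 link C3 to C9 along the other side of the ring. On the alkyne, C1 carries the acetyl group and C2 carries a hydrogen. The step, drawn with labels, is `O=c1o[cH:9][cH:6][cH:8][c:3]1C(F)(F)F.CC(=O)[C:1]#[CH:2]>>CC(=O)[C:1]1=[CH:2][C@:3]2(C(F)(F)F)C(=O)O[C@H:9]1[CH:6]=[CH:8]2`. The step drawn here, read from left to right, is a Diels-Alder reaction of a 2-pyrone with an alkyne. Two bonds form, C3-C2 and C9-C1. In the drawn product, C1 and C2 are joined by a double bond, and C8-C6 rises to a double bond. The lactone stays on as a bridge across the new ring.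

How hard should this be, reading only the structures? The forecaster reasoned that both partners carried electron-withdrawing groups, so that neither electronic bias would be strong. It expected a barrier somewhat higher than for a well-matched diene and alkyne pair. Losing the stabilization of the pyrone ring should also cost something on the way up. For the overall energy, the forecaster reasoned that trading two pi bonds for two sigma bonds would normally be strongly downhill. The forecaster thought that the bridged product and the lost ring stabilization would pay some of that back. The forecaster concluded that the reaction would be clearly exothermic but not dramatic.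

Now the height of the saddle point. For the numbers, what follows is electronic energy at ωB97M-V/def2-TZVP on geometries from B3LYP-D3(BJ)/def2-SVP in the gas phase wherever nothing else is named, with each barrier counted from the separated molecules. The calculation gives a barrier in electronic energy above the separated molecules at ωB97M-V/def2-TZVP//B3LYP-D3(BJ)/def2-SVP in the gas phase that comes to 18.3 kcal/mol. The blind forecast of 28.0 kcal/mol for the barrier in electronic energy above the separated molecules at ωB97M-V/def2-TZVP//B3LYP-D3(BJ)/def2-SVP in the gas phase came out 9.7 kcal/mol too high.

Next, the same saddle point in the other kinds of energy. Zero-point energy brings a barrier in electronic energy with zero-point energy above the separated molecules at ωB97M-V/def2-TZVP//B3LYP-D3(BJ)/def2-SVP in the gas phase that comes to 19.1 kcal/mol. Enthalpy brings a barrier in enthalpy above the separated molecules at ωB97M-V/def2-TZVP//B3LYP-D3(BJ)/def2-SVP in the gas phase that comes to 18.5 kcal/mol. Free energy with harmonic modes brings a barrier in free energy (harmonic, 1 atm) above the separated molecules at ωB97M-V/def2-TZVP//B3LYP-D3(BJ)/def2-SVP in the gas phase that comes to 32.0 kcal/mol. Treating the low modes after Grimme leaves a barrier in free energy (low modes after Grimme, 1 atm) above the separated molecules at ωB97M-V/def2-TZVP//B3LYP-D3(BJ)/def2-SVP in the gas phase that comes to 32.9 kcal/mol.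

The standard state of a free energy for dissolved species is the reference concentration at which every species is counted, a fixed molarity in place of a fixed gas pressure. Harmonic modes on that footing give a barrier in free energy (harmonic, 1 M) above the separated molecules at ωB97M-V/def2-TZVP//B3LYP-D3(BJ)/def2-SVP in the gas phase that comes to 30.1 kcal/mol. Low modes after Grimme on that footing give a barrier in free energy (low modes after Grimme, 1 M) above the separated molecules at ωB97M-V/def2-TZVP//B3LYP-D3(BJ)/def2-SVP in the gas phase that comes to 31.0 kcal/mol.

Now where the step leads. The two sides differ by a -45.2 kcal/mol reaction energy in electronic energy between the separate, relaxed molecules of the two sides at ωB97M-V/def2-TZVP//B3LYP-D3(BJ)/def2-SVP in the gas phase. The blind forecast of -24.0 kcal/mol for the reaction energy in electronic energy between the separate, relaxed molecules of the two sides at ωB97M-V/def2-TZVP//B3LYP-D3(BJ)/def2-SVP in the gas phase came out 21.2 kcal/mol too high. The path itself ends with a -38.2 kcal/mol reaction energy in electronic energy between the minima at the two ends of the path at ωB97M-V/def2-TZVP//B3LYP-D3(BJ)/def2-SVP in the gas phase. The geometry method gives a -33.8 kcal/mol reaction energy in electronic energy between the minima at the two ends of the path at B3LYP-D3(BJ)/def2-SVP in the gas phase.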